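`O=[C:1]([CH:4]=[N+:8]=[N-:7])[CH2:3]c1ncco1`

On the board we have a carbonyl carbon, C1, with a diazo carbon, C4, on one side and a methylene carbon, C3, on the other, and that methylene carries a five-membered ring holding one nitrogen and one oxygen: `O=[C:1]([CH:4]=[N+:8]=[N-:7])[CH2:3]c1ncco1>>[N:7]#[N:8].O=[C:1]=[CH:4][CH2:3]c1ncco1`. C4 bears one hydrogen and N8, and N7 stands at the end of the chain; as drawn, N8 has the formal positive charge and N7 the formal negative one. Let us read across the arrow slowly. C3-C4 forms. C3-C1 breaks. C4-N8 breaks. C1-C4 rises to a double bond, and N7 and N8 leave as a nitrogen molecule. C3 has exchanged one neighbour for another, while the five-membered ring comes through as drawn.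

As drawn, from left to right, this step is a Wolff rearrangement.

So we have three open questions. How high is the saddle point that carries these changes? Where do the two sides of the arrow lie against each other? And how far do those numbers differ from one level to another? We have one set of geometries to work with: the saddle point and the minima on both sides were optimised at B3LYP-D3(BJ)/def2-SVP, and every other level we take up is a single point on those geometries.

What follows is electronic energy at B3LYP-D3(BJ)/def2-SVP in the gas phase wherever nothing else is named, with each barrier counted from the reactant at its lowest located minimum. For the climb to the saddle point, the calculation gives a barrier of 45.8 kcal/mol in electronic energy above the reactant at its lowest located minimum at B3LYP-D3(BJ)/def2-SVP in the gas phase. Across the whole arrow, we write down a reaction energy in electronic energy between the separate, relaxed molecules of the two sides at B3LYP-D3(BJ)/def2-SVP in the gas phase that comes to -20.3 kcal/mol.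

Now we keep the basis set and take the dispersion term away. What does the saddle point cost there? We find a barrier of 45.3 kcal/mol in electronic energy above the reactant at its lowest located minimum at B3LYP/def2-SVP//B3LYP-D3(BJ)/def2-SVP in the gas phase. Beside it on the board goes a reaction energy in electronic energy between the separate, relaxed molecules of the two sides at B3LYP/def2-SVP//B3LYP-D3(BJ)/def2-SVP in the gas phase that comes to -23.7 kcal/mol. How far is that barrier from our first one? Set against B3LYP-D3(BJ)/def2-SVP, B3LYP/def2-SVP//B3LYP-D3(BJ)/def2-SVP moves the barrier, counted from the reactant at its lowest located minimum, by 0.5 kcal/mol, which counts as about the same, both in electronic energy in the gas phase.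

Next comes a change of basis set, and the dispersion term stays off. The saddle point now stands at a barrier of 42.3 kcal/mol in electronic energy above the reactant at its lowest located minimum at B3LYP/6-31G(d)//B3LYP-D3(BJ)/def2-SVP in the gas phase. For the two sides of the arrow, we note a reaction energy in electronic energy between the separate, relaxed molecules of the two sides at B3LYP/6-31G(d)//B3LYP-D3(BJ)/def2-SVP in the gas phase that comes to -24.9 kcal/mol. And the distance from our first barrier? Set against B3LYP-D3(BJ)/def2-SVP, B3LYP/6-31G(d)//B3LYP-D3(BJ)/def2-SVP lowers the barrier, counted from the reactant at its lowest located minimum, by 3.5 kcal/mol, both in electronic energy in the gas phase.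

Now we change the functional, with a dispersion term back in place and a basis set of its own. The calculation yields a barrier of 44.6 kcal/mol in electronic energy above the reactant at its lowest located minimum at PBE0-D3(BJ)/def2-TZVP//B3LYP-D3(BJ)/def2-SVP in the gas phase. The two sides of the arrow come to a reaction energy in electronic energy between the separate, relaxed molecules of the two sides at PBE0-D3(BJ)/def2-TZVP//B3LYP-D3(BJ)/def2-SVP in the gas phase that comes to -22.3 kcal/mol. What separates this barrier from our first one? Set against B3LYP-D3(BJ)/def2-SVP, PBE0-D3(BJ)/def2-TZVP//B3LYP-D3(BJ)/def2-SVP lowers the barrier, counted from the reactant at its lowest located minimum, by 1.2 kcal/mol, both in electronic energy in the gas phase.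

One functional remains on our list, again with a basis set of its own. Here the saddle point comes out with a barrier of 39.9 kcal/mol in electronic energy above the reactant at its lowest located minimum at ωB97X-D/6-311+G(d,p)//B3LYP-D3(BJ)/def2-SVP in the gas phase. Across the arrow we write a reaction energy in electronic energy between the separate, relaxed molecules of the two sides at ωB97X-D/6-311+G(d,p)//B3LYP-D3(BJ)/def2-SVP in the gas phase that comes to -28.6 kcal/mol. And the last distance on the board? Set against B3LYP-D3(BJ)/def2-SVP, ωB97X-D/6-311+G(d,p)//B3LYP-D3(BJ)/def2-SVP lowers the barrier, counted from the reactant at its lowest located minimum, by 5.9 kcal/mol, both in electronic energy in the gas phase.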